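Two bonds have to be made in `O=C[C:1]([CH:6]=[CH2:4])=[CH2:5].c1cncc(C[CH:7]=[O:3])c1>>O=C[C:1]1=[CH:6][CH2:4][O:3][C@@H:7](Cc2cccnc2)[CH2:5]1`: C5-C7 and C4-O3. C5-C7 forms, tying the methylene end of `[CH2:4]=[CH:6][C:1](=[CH2:5])C=O` to the aldehyde carbon of `[O:3]=[CH:7]Cc1cccnc1`, and C4-O3 forms, tying the vinyl end of the same molecule to the aldehyde oxygen. Nothing has to be cut outright in the drawing, but C7-O3 drops to a single bond, C5-C1 drops to a single bond and C6-C4 drops to a single bond, while C1-C6 rises to a double bond. The formyl group stays on C1, and the side chain with the pyridine ring stays on C7. The product carries a ring of six atoms: C1, C6, C4, O3, C7 and C5. As drawn, from left to right, this step is a hetero-Diels-Alder reaction of a diene with a heterodienophile.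

A barrier quoted for this step needs its level beside it. The saddle point and the minima on both sides were optimised at B3LYP-D3(BJ)/def2-SVP, and at that saddle point the reacting atoms form a ring of six atoms, endo. Every other level here is a single point on those same geometries. How high is the barrier at each level? How far apart do the levels put it? What happens to the reaction energy from one level to the next? For the numbers that answer these questions, energies are given in electronic energy at B3LYP-D3(BJ)/def2-SVP in the gas phase and a barrier is counted from the separated molecules, unless something else is named.

Two of the other levels keep the functional of the optimisation and change the basis set. Set against B3LYP-D3(BJ)/def2-SVP, B3LYP-D3(BJ)/6-31G(d)//B3LYP-D3(BJ)/def2-SVP moves the barrier, counted from the separated molecules, by 0.6 kcal/mol: the two values count as about the same; both barriers are in electronic energy in the gas phase. Set against B3LYP-D3(BJ)/def2-SVP, B3LYP-D3(BJ)/def2-TZVP//B3LYP-D3(BJ)/def2-SVP raises the barrier, counted from the separated molecules, by 4.9 kcal/mol; both barriers are in electronic energy in the gas phase. The third single point keeps the basis set of the second and changes the functional as well. Set against B3LYP-D3(BJ)/def2-SVP, ωB97X-D/def2-TZVP//B3LYP-D3(BJ)/def2-SVP raises the barrier, counted from the separated molecules, by 8.2 kcal/mol; both barriers are in electronic energy in the gas phase.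

Now the barriers themselves, in the same order. To get the two molecules over the saddle point, the step costs a barrier of 15.0 kcal/mol at B3LYP-D3(BJ)/def2-SVP in the gas phase, in electronic energy, above the separated molecules. The first single point gives a barrier of 14.4 kcal/mol at B3LYP-D3(BJ)/6-31G(d)//B3LYP-D3(BJ)/def2-SVP in the gas phase, in electronic energy, above the separated molecules. The second gives a barrier of 19.9 kcal/mol at B3LYP-D3(BJ)/def2-TZVP//B3LYP-D3(BJ)/def2-SVP in the gas phase, in electronic energy, above the separated molecules. The third gives a barrier of 23.2 kcal/mol at ωB97X-D/def2-TZVP//B3LYP-D3(BJ)/def2-SVP in the gas phase, in electronic energy, above the separated molecules.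

The other end of the path is the ring product, and a chemist planning the step will want that number too. Taken in the same order, the step starts with a reaction energy of -32.1 kcal/mol at B3LYP-D3(BJ)/def2-SVP in the gas phase, in electronic energy, between the separate, relaxed molecules of the two sides. The first single point has a reaction energy of -32.1 kcal/mol at B3LYP-D3(BJ)/6-31G(d)//B3LYP-D3(BJ)/def2-SVP in the gas phase, in electronic energy, between the separate, relaxed molecules of the two sides. The second has a reaction energy of -25.9 kcal/mol at B3LYP-D3(BJ)/def2-TZVP//B3LYP-D3(BJ)/def2-SVP in the gas phase, in electronic energy, between the separate, relaxed molecules of the two sides. The third has a reaction energy of -32.1 kcal/mol at ωB97X-D/def2-TZVP//B3LYP-D3(BJ)/def2-SVP in the gas phase, in electronic energy, between the separate, relaxed molecules of the two sides.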